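`CC(C)[C:4]#[N+:8][N-:6][C:7](C1CC1)=[O:3]`

A: One bond has to be made, C4-O3, and the drawing marks no bond as broken outright: `CC(C)[C:4]#[N+:8][N-:6][C:7](C1CC1)=[O:3]>>CC(C)[c:4]1[n:8][n:6][c:7](C2CC2)[o:3]1`.

B: Then walk me through the drawing, atom by atom, starting on the left.

A: On the left an open chain runs from C4 through N8 and N6 to C7, and C7 carries O3 as a carbonyl oxygen. C4 bears the isopropyl group and C7 bears the cyclopropyl group. N8 has the formal positive charge and N6 the formal negative charge. O3 has one neighbour on this side, C7.

B: Now the right-hand side of the arrow.

A: O3 now has two neighbours, C7 and C4. C7-O3 drops to a single bond, and N6-C7 rises to a double bond. C4-N8 is drawn triple on the left and double in the ring on the right. The product holds a five-membered ring with two nitrogens and one oxygen, and it carries no formal charges. The isopropyl group and the cyclopropyl group are drawn alike on both sides.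

B: Good, the atoms are placed. Name the step.

A: As drawn, from left to right, this step is a ring closure of an N-acyl nitrile imine to a 1,3,4-oxadiazole.

B: Now the conventions for energies and bond orders, so that we both speak of the same things.

A: Unless something else is named, barriers are counted from the minimum at the reactant end of the path and given in electronic energy, in the gas phase, at B3LYP-D3(BJ)/def2-SVP. Bond orders are Wiberg bond orders in the IAO basis and charges are IAO charges.

B: Take the path as a whole.

A: The path has a single stage.

B: Where does the transition state lie?

A: Judged by how far the bond change has come at the transition state, 15% (under 40% early, over 60% late), the transition state is early; the per cent of the stretch says where it lies on the way, which is another measure.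

B: How high is the barrier to that transition state?

A: The climb comes out as a barrier of 5.8 kcal/mol at B3LYP-D3(BJ)/def2-SVP in the gas phase, in electronic energy, above the minimum at the reactant end of the path. Beside it the calculation places a barrier of 4.3 kcal/mol at ωB97M-V/def2-TZVP//B3LYP-D3(BJ)/def2-SVP in the gas phase, in electronic energy, above the minimum at the reactant end of the path.

B: Now along the path. Which distance do we watch?

A: The one from C4 to O3: the point at 25% of the stretch of the path in which the bonds change has an electronic energy at B3LYP-D3(BJ)/def2-SVP in the gas phase of 5.8 kcal/mol above the minimum at the reactant end of the path, with 2.35 Å for C4-O3 (bond order 0.19).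

B: How do C4 and O3 stand further along?

A: The point at 49% of that stretch has an energy of 4.0 kcal/mol, with 2.09 Å for C4-O3 (bond order 0.38). The path goes on beyond the point at 49% of that stretch: the energy there is still 35.5 kcal/mol above the minimum at the product end of the path. The step has a reaction energy of -31.5 kcal/mol at B3LYP-D3(BJ)/def2-SVP in the gas phase, in electronic energy, between the minima at the two ends of the path. On the same geometries the more reliable ωB97M-V/def2-TZVP gives this step a reaction energy of -39.6 kcal/mol.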